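We start at the reactant end of the path, where every bond stands as drawn, and we put the whole reaction on the board: `Fc1ccccc1[C:8]#[N+:1][S-:6].C[C:3]#[C:7]CO>>C[c:3]1[s:6][n:1][c:8](-c2ccccc2F)[c:7]1CO`. Let us take the left side one molecule at a time. One of them is `Fc1ccccc1[C:8]#[N+:1][S-:6]`. Its reacting chain runs C8, N1, S6: C8 is joined to N1 by a triple bond, N1 bears a formal positive charge, and S6, at the end of the chain, bears a formal negative charge. C8 also carries a benzene ring with a fluorine atom on the ring carbon next to the point of attachment. The other molecule is `C[C:3]#[C:7]CO`. Here C3 and C7 share a triple bond; C3 carries a methyl group, and C7 carries a hydroxymethyl group.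

Now the right side. The molecule there is `C[c:3]1[s:6][n:1][c:8](-c2ccccc2F)[c:7]1CO`, and it holds a five-membered ring. That ring contains one sulfur, one nitrogen and three carbons. Reading the labels around it, we go from S6 to N1, on to C8, on to C7, on to C3, and back to S6. The fluorinated benzene ring stays on C8, the hydroxymethyl group stays on C7, and the methyl group stays on C3. Two bonds form, C8-C7 and S6-C3. C8-N1 and C7-C3, each drawn triple on the left, are ring bonds on the right.

As drawn, from left to right, this step is a 1,3-dipolar cycloaddition of a nitrile sulfide to an alkyne.

We fix our terms for what comes. The level is B3LYP-D3(BJ)/def2-SVP in the gas phase and the energies are given in electronic energy, unless something else is named; a barrier is counted from the complex of the two partners. Charges are IAO charges and bond orders are Wiberg bond orders in the IAO basis.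

Now we walk from the reactant end toward the product end, with our eyes on the four atoms that carry the new bonds: C8, C7, S6 and C3. Where does the transition state lie? The transition state lies at 22% of the stretch of the path in which the bonds change, and judged by how far the bond changes have come, the transition state is early. We look at C8-C7 and S6-C3 at that saddle point: 22% into the stretch of the path in which the bonds change, the electronic energy at B3LYP-D3(BJ)/def2-SVP in the gas phase stands at 16.1 kcal/mol above the complex of the two partners; C8-C7 is 2.31 Å long (bond order 0.23), S6-C3 is 2.72 Å long (0.22).

How high does that saddle point stand? The calculation gives a barrier of 16.1 kcal/mol in electronic energy above the complex of the two partners at B3LYP-D3(BJ)/def2-SVP in the gas phase. Beside it we set a barrier of 18.5 kcal/mol in electronic energy above the complex of the two partners at ωB97M-V/def2-TZVP//B3LYP-D3(BJ)/def2-SVP in the gas phase.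

Past the saddle point we stay with the same four atoms. C8-C7 and S6-C3 are again the bonds to read: 50% into the stretch of the path in which the bonds change, the electronic energy at B3LYP-D3(BJ)/def2-SVP in the gas phase stands at 0.3 kcal/mol below the complex of the two partners; C8-C7 is 1.85 Å long (bond order 0.74), S6-C3 is 2.44 Å long (0.64).

The point at 50% of that stretch is not the path's end: its energy stands 72.2 kcal/mol above the minimum at the product end of the path. The step as a whole comes out with a -72.5 kcal/mol reaction energy in electronic energy between the minima at the two ends of the path at B3LYP-D3(BJ)/def2-SVP in the gas phase. This step's reaction energy is better taken from ωB97M-V/def2-TZVP, which on the same geometries gives -81.0 kcal/mol.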